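Which bonds have to be made and broken in `C1[C@H]2C[CH2:6][O:8][C@@H]12>>C1[C@H]2C[C-:6]=[O+:8][C@@H]12.[H][H]`? H6a-H6b forms. C6-H6a breaks, and C6-H6b breaks. This step is classed by the bonds that change in it: a hydrogen-hydrogen bond forms, two carbon-hydrogen bonds break and a carbon-oxygen single bond becomes a double bond; the other members are steps that start from one molecule, taken from two public data sets and computed anew, that share this pattern. For the class it counts which bonds change and which of them share an atom, nothing else in the molecule; no member has more than 8 non-hydrogen atoms.

What is the starting molecule? `[CH2:6]1C[C@@H]2C[C@@H]2[O:8]1` is a saturated bicyclic ether of five carbons and one oxygen. A five-membered ring holding O8 shares one carbon-carbon edge with a three-membered all-carbon ring. Each of the two carbons on that shared edge bears one hydrogen, and the third atom of the small ring is a methylene carbon.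

What sits at the reacting atoms? C6 is a methylene carbon of the five-membered ring, bonded to O8, to the ring methylene on its other side, and to H6a and H6b. O8 is the ether oxygen, with one single bond to C6 and one to a carbon of the shared edge. The two hydrogens that join are geminal: H6a and H6b share C6 as their one neighbour.

What stands on the right of the arrow? Two molecules: dihydrogen, `[H][H]`, and `[C-:6]1=[O+:8][C@H]2C[C@H]2C1`. In the second of these, C6-O8 rises to a double bond. C6 now carries two neighbours, O8 and the ring methylene, and a formal negative charge, while O8 carries a formal positive charge.

B3LYP-D3(BJ)/def2-SVP for energies, geometries and harmonic frequencies alike, an ideal gas at 298.15 K and 1 atm; in this class one molecule passes through the saddle point, and barriers count from the minimum at the reactant end of the path. From electronic to Gibbs free energy a barrier adds three changes: zero-point energy, thermal enthalpy, and entropy times minus the temperature. This step's barrier is 85.2 kcal/mol in electronic energy and 78.7 kcal/mol in free energy: a correction of -6.5 kcal/mol. 64 steps counted for the class: a median correction of -6.5 kcal/mol, four in five between -7.2 kcal/mol and -6.1 kcal/mol; this step's correction lies inside that range. With 6.5 kcal/mol taken off, the electronic barrier met the barrier in free energy within 0.7 kcal/mol in at least four of five counted steps; the same serves for a further step of the class. Checked on this step itself: 78.7 kcal/mol from the rule, 78.7 kcal/mol from the calculation, a distance of 0.0 kcal/mol, inside the margin.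

How often such an estimate holds was counted on some computed cases of the class; for further cases it may hold less often.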